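Let us start with what you can read straight off the drawing of `C[C:1](=O)[C@H:5](N)[CH2:3]O`. C1 is a carbonyl carbon that carries a methyl group and a doubly bonded oxygen. Next to it stands C5, which bears an amino group and one hydrogen. C5 is bonded in turn to C3, and C3 carries a hydroxyl group and the hydrogen H3. So you have a chain of three carbons, C1, C5 and C3, with a heteroatom group on each of them.

Now look at the products, `N/[CH:5]=[CH:3]\O` and `C[CH:1]=O`. What has to happen? The acetyl group leaves C5, which means that C5-C1 breaks. H3 leaves C3, which means that C3-H3 breaks. The same hydrogen ends up on the carbonyl carbon, and there C1-H3 forms. What stays is the pair C5 and C3, drawn with a double bond between them in the product, amino group on one end and hydroxyl group on the other: C5-C3 rises to a double bond. Count the reacting atoms, C1, C5, C3 and H3, and you see that they close a ring of four atoms at the transition state.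

That leaves you with questions that no drawing answers. How high is the barrier? Where on the path does the transition state lie? And do the transfer of the hydrogen and the cleavage of the carbon chain go hand in hand, or one after the other?

Two conventions, and then we walk. For the energies, what follows is electronic energy at B3LYP-D3(BJ)/def2-SVP in the gas phase wherever nothing else is named, with each barrier counted from the minimum at the reactant end of the path. For the bonds, the bond orders are of Wiberg's kind, in the IAO basis.

Begin near the reactant end and look at where H3 stands between its two carbons, and at the bond that holds the acetyl group. In the calculation, at 5% of the stretch of the path in which the bonds change the electronic energy at B3LYP-D3(BJ)/def2-SVP in the gas phase is 28.8 kcal/mol above the minimum at the reactant end of the path, with C1-H3 at 1.79 Å (bond order 0.06), C3-H3 at 1.13 Å (0.87), C5-C1 at 1.59 Å (0.89).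

Where is the top? On this path the transition state comes at 39% of the stretch of the path in which the bonds change. The climb to it comes out as a 67.5 kcal/mol barrier in electronic energy above the minimum at the reactant end of the path at B3LYP-D3(BJ)/def2-SVP in the gas phase. A second functional on the same geometry gives a 72.2 kcal/mol barrier in electronic energy above the minimum at the reactant end of the path at ωB97M-V/def2-TZVP//B3LYP-D3(BJ)/def2-SVP in the gas phase.

Step past the top now and ask the same things again. Which carbon holds H3 there, and what is left of the link between C5 and C1? The computed path shows that at 49% of the stretch of the path in which the bonds change the electronic energy at B3LYP-D3(BJ)/def2-SVP in the gas phase is 65.0 kcal/mol above the minimum at the reactant end of the path, with C1-H3 at 1.18 Å (bond order 0.74), C3-H3 at 1.82 Å (0.10), C5-C1 at 1.78 Å (0.56). Set these values beside those of the point near the start, bond by bond, and read off for yourself what each of the three has done.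

Now for the question of sequence. You have two events to keep apart: the hydrogen passing across the ring, and the carbon chain coming apart. Do they run as one? As for the departure of H3 from C3 and the cleavage of the chain, along the path C3-H3 changes before C5-C1. And for the arrival of H3 at the carbonyl carbon, along the path C5-C1 lags behind C1-H3.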